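The reaction on the page is `COC(=O)C[C:8]#[N+:1][S-:7].C[C:5]#[C:6]C=O>>COC(=O)C[c:8]1[n:1][s:7][c:5](C)[c:6]1C=O`. Start with what sits around the reacting atoms. On the left, C8 carries a methylene group, and that methylene leads on to a methyl ester. N1 stands between C8 and S7, with a positive formal charge on N1 and a negative one on S7. In the alkyne, C5 carries a methyl group and C6 carries the aldehyde group. Two new bonds have to appear: C8-C6 forms, and S7-C5 forms. The product as drawn has a five-membered ring holding one sulfur, one nitrogen and three carbons.

As drawn, from left to right, this step is a 1,3-dipolar cycloaddition of a nitrile sulfide to an alkyne.

What should a chemist make of this from the drawing alone? The forecaster reasoned that the dipole would hold a high-lying occupied orbital. It also reasoned that the aldehyde would lower the empty orbital of the alkyne. From that small frontier gap it expected a low barrier. The forecaster expected a strongly downhill reaction too, since two pi bonds would become two sigma bonds and the new ring would gain stabilisation. The fragile dipole should also make the starting point high.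

Now for real figures, and first the ground rules: unless something else is named, an energy here is an electronic energy at ωB97M-V/def2-TZVP on geometries from B3LYP-D3(BJ)/def2-SVP in the gas phase, and a barrier is counted from the separated molecules. Here the calculation finds a barrier of 4.8 kcal/mol in electronic energy above the separated molecules at ωB97M-V/def2-TZVP//B3LYP-D3(BJ)/def2-SVP in the gas phase. The blind forecast of 10.0 kcal/mol for the barrier in electronic energy above the separated molecules at ωB97M-V/def2-TZVP//B3LYP-D3(BJ)/def2-SVP in the gas phase lies 5.2 kcal/mol over the calculated value.

That same saddle point can be quoted in several other ways. Next comes a barrier of 5.9 kcal/mol in electronic energy with zero-point energy above the separated molecules at ωB97M-V/def2-TZVP//B3LYP-D3(BJ)/def2-SVP in the gas phase. For heat content, the figure is a barrier of 5.3 kcal/mol in enthalpy above the separated molecules at ωB97M-V/def2-TZVP//B3LYP-D3(BJ)/def2-SVP in the gas phase. The picture a chemist planning a reaction cares about starts with a barrier of 20.6 kcal/mol in free energy (harmonic, 1 atm) above the separated molecules at ωB97M-V/def2-TZVP//B3LYP-D3(BJ)/def2-SVP in the gas phase. Handling the low modes separately brings a barrier of 20.3 kcal/mol in free energy (low modes after Grimme, 1 atm) above the separated molecules at ωB97M-V/def2-TZVP//B3LYP-D3(BJ)/def2-SVP in the gas phase.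

A standard state fixes the reference at which each molecule is counted, and for dissolved molecules that reference is a molar concentration rather than a pressure. On that footing the calculation has a barrier of 18.7 kcal/mol in free energy (harmonic, 1 M) above the separated molecules at ωB97M-V/def2-TZVP//B3LYP-D3(BJ)/def2-SVP in the gas phase. With the low modes handled separately, the entry is a barrier of 18.4 kcal/mol in free energy (low modes after Grimme, 1 M) above the separated molecules at ωB97M-V/def2-TZVP//B3LYP-D3(BJ)/def2-SVP in the gas phase.

So far every count has started from the separated molecules. From the other start, the climb comes to a barrier of 14.7 kcal/mol in electronic energy above the complex of the two partners at ωB97M-V/def2-TZVP//B3LYP-D3(BJ)/def2-SVP in the gas phase. The same start in free energy has a barrier of 17.8 kcal/mol in free energy (harmonic, 1 atm) above the complex of the two partners at ωB97M-V/def2-TZVP//B3LYP-D3(BJ)/def2-SVP in the gas phase. Counted from the complex of the two partners the barrier in electronic energy at B3LYP-D3(BJ)/def2-SVP in the gas phase is 13.1 kcal/mol higher than counted from the separated molecules. Keep basis-set superposition in mind: with a double-zeta basis, partners that sit close use each other's basis functions, so the complex and the saddle point both come out a few kcal/mol too low relative to the separated molecules.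

Where does the step lead? The step shows a -93.0 kcal/mol reaction energy in electronic energy between the separate, relaxed molecules of the two sides at ωB97M-V/def2-TZVP//B3LYP-D3(BJ)/def2-SVP in the gas phase. The blind forecast of -72.0 kcal/mol for the reaction energy in electronic energy between the separate, relaxed molecules of the two sides at ωB97M-V/def2-TZVP//B3LYP-D3(BJ)/def2-SVP in the gas phase lies 21.0 kcal/mol over the calculated value. The path shows a -82.0 kcal/mol reaction energy in electronic energy between the minima at the two ends of the path at ωB97M-V/def2-TZVP//B3LYP-D3(BJ)/def2-SVP in the gas phase. The geometry method shows a -73.6 kcal/mol reaction energy in electronic energy between the minima at the two ends of the path at B3LYP-D3(BJ)/def2-SVP in the gas phase.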